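In `C[c:1]1[n:7][n:2][n:6](-c2ccccc2[N+](=O)[O-])[n:8]1>>C[C:1]#[N+:8][N-:6]c1ccccc1[N+](=O)[O-].[N:7]#[N:2]`, the bonds to be broken are C1-N7 and N6-N2, and no bond forms between atoms that were apart. C1-N8 and N2-N7 stay, and each is drawn as a triple bond on the product side.

What ring do these bonds belong to? The reactant `C[c:1]1[n:7][n:2][n:6](-c2ccccc2[N+](=O)[O-])[n:8]1` is a tetrazole, a five-membered ring of one carbon and four nitrogens. Walked round, the ring runs C1, N7, N2, N6, N8 and back to C1. C1 carries the methyl group. N6 carries the aryl ring, and that benzene ring bears a nitro group on the carbon next to the one bound to N6.

Which fragments does the ring give? Cutting C1-N7 and N6-N2 divides the ring into two. N7 and N2 are bonded to each other and leave as dinitrogen, `N#N`. C1, N8 and N6 remain as a chain, with the methyl group at one end and the aryl ring at the other.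

What does that chain look like as drawn? In `C[C:1]#[N+:8][N-:6]c1ccccc1[N+](=O)[O-]`, C1 is triply bonded to N8, N8 has a formal plus charge, and N6 has a formal minus charge and keeps the aryl ring. This is a nitrile imine, neutral overall, and the methyl group and the nitro group come through unchanged.

Does the step need a partner? One molecule gives two, with no partner on either side, and a single saddle point lies between them.

How high is that saddle point?

Each number in a solvent rests on single points at the gas-phase geometries, in electronic energy at B3LYP-D3(BJ)/def2-SVP, and is set against the gas phase; the barrier is counted from the minimum at the reactant end of the path; up to 0.5 kcal/mol counts as about the same. The calculation finds a barrier of 33.7 kcal/mol in the gas phase. Acetonitrile raises the barrier by 2.3 kcal/mol in the conductor-like model and raises it by 3.6 kcal/mol in SMD. Toluene raises the barrier by 1.3 kcal/mol in the conductor-like model and raises it by 2.5 kcal/mol in SMD. In the conductor-like model the barrier comes out 1.0 kcal/mol higher in acetonitrile than in toluene.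

By charge is meant the IAO charge. The labelled atoms are C1, N2, N6, N7 and N8, the ring atoms of the tetrazole as drawn; C1-N7 and N6-N2 break at them, and C1-N8 and N2-N7 are the bonds drawn triple in the products. Signs aside, the labelled atoms bear 0.44 e less charge at the transition state than at the reactant end of the path. In every 100 steps computed alike whose labelled atoms bear over 0.10 e less charge, signs aside, at the transition state, acetonitrile in the conductor-like model lowers the barrier in 31, raises it in 34 and leaves it about the same in 35: this step belongs to the 34 with the higher barrier; in SMD acetonitrile raises this step's barrier.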